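How high is the barrier when a copper amidate complex takes up an aryl iodide? The drawing pairs the aryl iodide with the complex and ends with aryl, iodide and amidate all on the metal: `c1ccc(-c2nc3sc(-c4cc[c:2]([I:1])cc4)cn3n2)cc1.[Cu:4]<-1([N:3]2CCCC2=O)<-[n]2c(-c3cccc[n]13)cccc2>>[Cu:4]<-1([N:3]2C(CCC2)=O)([I:1])([c:2]2ccc(cc2)-c2cn3c(nc(-c4ccccc4)n3)s2)<-[n]2c(cccc2)-c2[n]1cccc2`. The step is an oxidative addition of an aryl halide to a neutral copper complex. At the start Cu4 carries bipyridine and a deprotonated pyrrolidinone. Both pyridine nitrogens hold Cu4 in a five-membered chelate ring, and N3 is bonded to the carbonyl carbon of its own five-membered ring. OrbMol v2 (a neural network potential) provided the structures and energies. As the drawing has it, Cu4-C2 and Cu4-I1 form, and C2-I1 breaks. On the aryl iodide, I1 sits on C2 of a benzene ring, and the para carbon carries a fused thiazole-triazole unit bearing a phenyl ring. The two drawn molecules lie together as a single complex at the start; the aryl halide is not yet bound to Cu4 at the start, and its approach is part of the climb. Only this step of the cycle was calculated. The complex was taken as a singlet throughout.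

The forecaster saw the drawing, the kind of step, the method and a note on the starting form, and no number. The forecaster read the metal as a filled-shell monovalent copper centre, with the anionic amidate nitrogen N3 pushing up the filled orbitals enough for electrons to enter the carbon-iodine antibonding orbital. It judged the metal only mildly reducing, though, as charge spread into the carbonyl and the bipyridine accepted electrons, and it took reaching trivalent copper to be costly, which pointed to a substantial climb. The electron-poor fused heterocycle para to C2 seemed a minor help, and the weak carbon-iodine bond kept the climb within reach. It reasoned that an isolated complex offered nothing around the polarised saddle point to steady it, and that a dispersion contact in the starting minimum worked against any relief. The forecaster placed the crowded trivalent product uphill but well below the saddle point, with a strong Cu4-C2 bond and a long Cu4-I1 bond. It pictured a late, triangular saddle point, with Cu4-C2 already almost at its product length and C2-I1 clearly stretched.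

OrbMol v2 imitates ωB97M-V/def2-TZVPD, and a small network trained at this level on similar steps corrected the electronic energies. Zero-point energy is left out of the electronic energies. Gas-phase electronic energy is meant, counted from the starting form. The step climbs over a 27.6 kcal/mol barrier. One conformer and arrangement of the partners was followed, and a lower one may exist. For the barrier the forecast came to 26.0 kcal/mol, 1.6 kcal/mol too low. The second minimum sits 22.4 kcal/mol above the first. The product form then faces a barrier of 5.2 kcal/mol for the way back. On the end minus the start the forecaster said 9.0 kcal/mol, which is 13.4 kcal/mol too low. C2-I1 is 2.44 Å in the transition state, against 2.09 Å in the reactant form and 3.05 Å in the product form. For C2-I1 at the saddle the guess stood at 2.36 Å, 0.08 Å too short. Cu4-C2 is 2.04 Å at the saddle point and 1.90 Å in the product form. The guess for Cu4-C2 in the transition state, 2.03 Å, ended up 0.01 Å too short. Cu4-I1 passes from 2.52 Å at the saddle to 2.49 Å in the product form. Cu4-N3 is 1.97 Å at the saddle point and 1.89 Å in the product form. The angle C2-Cu4-I1 goes from 64° at the transition state to 87° in the product form. The angle N3-Cu4-C2 is 90° at the saddle point and 84° in the product form. One nitrogen of the chelating ligand is held only loosely by copper once this step has ended.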